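Question: for `C=C/[CH:1]=[N+:4](/C)[O-:2].CC(=O)OCC[C:9]#[CH:5]>>C=C[C@H:1]1[N:4](C)[O:2][CH:5]=[C:9]1CCOC(C)=O`, how high is the barrier and what is the reaction energy at each level of theory applied to this step?

Two new bonds have to be made, C1-C9 and O2-C5, and no bond is drawn as broken outright. C1-N4 drops to a single bond and C9-C5 drops to a double bond. As drawn, from left to right, this step is a 1,3-dipolar cycloaddition of a nitrone to an alkyne.

The structures show where each end goes. C1 carries the vinyl group, N4 carries the methyl group and the formal positive charge, and O2 carries the formal negative charge. On the other partner, C5 is the terminal alkyne carbon, with its hydrogen, and C9 carries the chain that ends in the ester group. In the drawn product, C1, N4, O2, C5 and C9 stand in a five-membered ring, and the formal charges are gone.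

The saddle point and the minima on both sides were optimised at B3LYP-D3(BJ)/def2-SVP, and at the saddle point the reacting atoms form a ring of five atoms. Every other level is a single point on those geometries. Two questions are open. How high does the saddle point stand, and how much energy separates the two sides of the reaction? How far do those numbers differ from level to level?

The setting, unless another is named: electronic energy, B3LYP-D3(BJ)/def2-SVP, the gas phase, with a barrier measured from the separated molecules.

The calculation finds a barrier that comes to 8.8 kcal/mol above the separated molecules, in electronic energy at B3LYP-D3(BJ)/def2-SVP in the gas phase. Beside it stands a -43.9 kcal/mol reaction energy between the separate, relaxed molecules of the two sides, in electronic energy at B3LYP-D3(BJ)/def2-SVP in the gas phase.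

On the same structures, the first single point yields a barrier that comes to 18.0 kcal/mol above the separated molecules, in electronic energy at B3LYP/6-31G(d)//B3LYP-D3(BJ)/def2-SVP in the gas phase. With it comes a -35.8 kcal/mol reaction energy between the separate, relaxed molecules of the two sides, in electronic energy at B3LYP/6-31G(d)//B3LYP-D3(BJ)/def2-SVP in the gas phase. Set against B3LYP-D3(BJ)/def2-SVP, B3LYP/6-31G(d)//B3LYP-D3(BJ)/def2-SVP raises the barrier, counted from the separated molecules, by 9.2 kcal/mol; both barriers are in electronic energy in the gas phase.

What does the next functional make of these structures? PBE0-D3(BJ)/def2-SVP yields a barrier that comes to 7.3 kcal/mol above the separated molecules, in electronic energy at PBE0-D3(BJ)/def2-SVP//B3LYP-D3(BJ)/def2-SVP in the gas phase. Alongside stands a -51.0 kcal/mol reaction energy between the separate, relaxed molecules of the two sides, in electronic energy at PBE0-D3(BJ)/def2-SVP//B3LYP-D3(BJ)/def2-SVP in the gas phase. Set against B3LYP-D3(BJ)/def2-SVP, PBE0-D3(BJ)/def2-SVP//B3LYP-D3(BJ)/def2-SVP lowers the barrier, counted from the separated molecules, by 1.5 kcal/mol; both barriers are in electronic energy in the gas phase.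

And with the same functional in another basis set? PBE0-D3(BJ)/def2-TZVP yields a barrier that comes to 12.4 kcal/mol above the separated molecules, in electronic energy at PBE0-D3(BJ)/def2-TZVP//B3LYP-D3(BJ)/def2-SVP in the gas phase. Beside it stands a -44.4 kcal/mol reaction energy between the separate, relaxed molecules of the two sides, in electronic energy at PBE0-D3(BJ)/def2-TZVP//B3LYP-D3(BJ)/def2-SVP in the gas phase. Set against B3LYP-D3(BJ)/def2-SVP, PBE0-D3(BJ)/def2-TZVP//B3LYP-D3(BJ)/def2-SVP raises the barrier, counted from the separated molecules, by 3.6 kcal/mol; both barriers are in electronic energy in the gas phase.

The last single point yields a barrier that comes to 16.5 kcal/mol above the separated molecules, in electronic energy at ωB97X-D/def2-TZVP//B3LYP-D3(BJ)/def2-SVP in the gas phase. With it comes a -42.8 kcal/mol reaction energy between the separate, relaxed molecules of the two sides, in electronic energy at ωB97X-D/def2-TZVP//B3LYP-D3(BJ)/def2-SVP in the gas phase. Set against B3LYP-D3(BJ)/def2-SVP, ωB97X-D/def2-TZVP//B3LYP-D3(BJ)/def2-SVP raises the barrier, counted from the separated molecules, by 7.7 kcal/mol; both barriers are in electronic energy in the gas phase.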